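`[N:7]1([CH2:6][C@@]([C@@H]2Cc3c(c(O)c(=O)c(cc3C)O)CC2)(O)C)[CH2:5][CH2:4][CH2:2][CH2:3][CH2:1]1`

Every bond stays in place on both sides of the step, and with the bonds stay the fused rings, their methyl and hydroxyl groups, and the tertiary alcohol carbon that holds C6. We put the molecule on the board: `[N:7]1([CH2:6][C@@]([C@@H]2Cc3c(c(O)c(=O)c(cc3C)O)CC2)(O)C)[CH2:5][CH2:4][CH2:2][CH2:3][CH2:1]1`. We read the moving part off the labels: N7 bonds to C1 and C5, C1 to C3, C3 to C2, C2 to C4 and C4 to C5, which gives the saturated ring, and C6 sits outside that ring on N7. We watch this ring alone, and the chain through C6 rides along with it. The motion is a piperidine ring moving out of its chair. C6 on N7 is axial in the starting chair, and the path starts from this chair, which need not be the lower one. Behind the energies and geometries stands a neural network potential, OrbMol v2. From the chair the ring goes over to a twist-boat.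

The forecaster, given only the drawing and the motion, began from the cost of taking an all-carbon chair to a twist form and trimmed the barrier a little, reasoning that the shorter carbon-nitrogen bonds and the missing hydrogen on N7 made torsion about that atom easier. It judged the starting chair far from the best one, with C6 bumping the axial hydrogens on C3 and C4 across the ring, and with the heavily substituted neighbour of C6 making that contact worse than for a simple alkyl group. That strain lifted the starting energy, and C6 was expected to swing toward a bisecting or pseudo-equatorial place on twisting, which put the end point well under the ordinary gap between chair and twist-boat. The barrier was thought to fall by less, as the half-chair-like saddle kept eclipsing along C1-C3, C3-C2 or C2-C4 and had shed only part of the axial strain. The tertiary hydroxyl was allowed a hydrogen bond to the nitrogen lone pair in both forms, at a little cost on the way and about neutral overall, and the distant tropolone-like ring was left as a spectator.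

Now we write the calculation beside that forecast. Values are gas-phase electronic energy, measured from the starting minimum. The path takes a climb of 9.5 kcal/mol to the saddle point. A single starting conformer lies behind the barrier. On the barrier the forecaster gave 8.5 kcal/mol, which is 1.0 kcal/mol too low. The step ends 5.2 kcal/mol above its start. On end minus start the forecaster gave 2.5 kcal/mol, which is 2.7 kcal/mol too low. The end point then faces a barrier of 4.3 kcal/mol for the way back. Readings of shape finish our walk along the path. The ring's puckering amplitude reads 0.55 Å at the top, against 0.56 Å in the chair and 0.75 Å in the twist-boat. In the chair the total of the bond angles around N7 is about 335°, at the top 333°, in the twist-boat about 340°. The potential was trained to match ωB97M-V/def2-TZVPD. Our board holds this one path from start to end, and we stop the walk there. Other ways out of this chair, and the other chair, were not computed.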